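`CN(C)C(=O)C[C@@:4]1([F:2])[N:6]=[N:1]1>>CN(C)C(=O)C[C:4][F:2].[N:6]#[N:1]`

`COC(C[C@@:4]1([F:2])[N:6]=[N:1]1)OC>>COC(C[C:4][F:2])OC.[N:6]#[N:1]`

Each of the two reactions drawn here, read from left to right, is a loss of dinitrogen from a diazirine to a carbene.

The dimethylcarbamoyl member and the dimethoxymethyl member share one reacting core, a three-membered diazirine ring made of one carbon and two nitrogen atoms, with a double bond between the nitrogen atoms. In both, the ring carbon is C4 and the nitrogen atoms are N6 and N1. Outside the ring, C4 carries F2 and an unlabelled methylene carbon. The change drawn is the same in both members: C4-N6 and C4-N1 break, the ring opens, and no bond forms between atoms that were apart. N6 and N1 leave as dinitrogen, drawn with a triple bond between them. The other product in each case is a carbene, in which C4 stays bonded to F2 and the methylene carbon alone. The one group that differs stands on that methylene carbon. In the dimethylcarbamoyl member it is a carbonyl carbon bearing a dimethylamino nitrogen; in the dimethoxymethyl member it is a carbon bearing one hydrogen and two methoxy groups. In neither member does this group sit on an atom whose bonds change: the methylene carbon stands between the group and C4.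

The energies at both levels rest on the geometries optimised at B3LYP-D3(BJ)/def2-SVP; the barriers are given in electronic energy, in the gas phase; both members' barriers are counted from the reactant at its lowest located minimum; no lower barrier is named where the two lie within 1.0 kcal/mol. At B3LYP-D3(BJ)/def2-SVP the barrier is 36.0 kcal/mol for the dimethylcarbamoyl member and 36.9 kcal/mol for the dimethoxymethyl member; at 0.9 kcal/mol apart the two are too close to call. The dimethylcarbamoyl member comes to a barrier of 36.8 kcal/mol at ωB97M-V/def2-TZVP, the dimethoxymethyl member to one of 38.0 kcal/mol, a gap of 1.2 kcal/mol with the dimethylcarbamoyl member as the lower. The dimethylcarbamoyl member's barrier moves by +0.8 kcal/mol from B3LYP-D3(BJ)/def2-SVP to ωB97M-V/def2-TZVP, the dimethoxymethyl member's by +1.1 kcal/mol; the gap, the dimethoxymethyl member's barrier less the dimethylcarbamoyl member's, goes from +0.9 kcal/mol to +1.2 kcal/mol: a move of 0.3 kcal/mol. Over 102 counted pairs, made of 78 reactions of this class, a single barrier moves by a median of 0.6 kcal/mol, the gap of a pair by a median of 0.6 kcal/mol, signs left aside; eight of ten gaps stay within 1.2 kcal/mol; the order that is called at B3LYP-D3(BJ)/def2-SVP, in 60 pairs, stands at ωB97M-V/def2-TZVP in 58, is turned round in none and is too close to call in 2; this pair is one of those counted. As for a further pair of this class, take the gap at B3LYP-D3(BJ)/def2-SVP as the estimate of the gap at ωB97M-V/def2-TZVP, usually to within 1.2 kcal/mol; the barriers themselves move no further in this class: 0.6 kcal/mol in the median against 0.6 kcal/mol; what is counted is what the change of level does to a pair's gap, not the error of either level. This pair's own move of the gap, 0.3 kcal/mol, lies within the 1.2 kcal/mol that covers eight cases of ten; the order of the two is too close to call at B3LYP-D3(BJ)/def2-SVP and called at ωB97M-V/def2-TZVP, with the dimethylcarbamoyl member the lower.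

How often such an estimate holds was counted on some computed cases of the class; for further cases it may hold less often.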